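How high is the barrier of the step `CC(=O)[C:9](C)=[N+:8]=[N-:7].CCC[C:1]#[N:6]>>CCC[C:1]1=[N:6][N:7]=[N:8][C@:9]1(C)C(C)=O` at each of six levels of theory, and what reaction energy goes with it?

The ring of atoms in which the bonds change holds five atoms at the saddle point: C1, N6, N7, N8 and C9. As drawn, from left to right, this step is a 1,3-dipolar cycloaddition of a diazo compound to a cyano group. C9-C1 forms between the diazo carbon and the carbon of the cyano group. N7-N6 forms between the end nitrogen of the diazo group and the nitrogen of the cyano group. C9-N8 drops to a single bond. C1-N6 is drawn triple on the left of the arrow and double on the right. C9 bears a methyl group and an acetyl group on both sides of the arrow, and C1 bears a propyl group.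

The saddle point and the minima on both sides were optimised at B3LYP-D3(BJ)/def2-SVP. Every other level named below is a single point on those structures. What does the level of the geometry give, what does a second basis set give, and what do three further functionals give?

The setting, unless another is named: electronic energy, B3LYP-D3(BJ)/def2-SVP, the gas phase, with a barrier measured from the separated molecules. For the level of the geometry, the calculation finds a barrier that comes to 20.9 kcal/mol in electronic energy above the separated molecules at B3LYP-D3(BJ)/def2-SVP in the gas phase. With it comes a reaction energy of -3.7 kcal/mol in electronic energy between the separate, relaxed molecules of the two sides at B3LYP-D3(BJ)/def2-SVP in the gas phase.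

Now the basis set is exchanged, and the single point is taken at B3LYP-D3(BJ)/6-31G(d). The step now has a barrier that comes to 19.6 kcal/mol in electronic energy above the separated molecules at B3LYP-D3(BJ)/6-31G(d)//B3LYP-D3(BJ)/def2-SVP in the gas phase. Its two sides are set apart by a reaction energy of -5.8 kcal/mol in electronic energy between the separate, relaxed molecules of the two sides at B3LYP-D3(BJ)/6-31G(d)//B3LYP-D3(BJ)/def2-SVP in the gas phase. With B3LYP-D3(BJ)/def2-SVP as the reference, B3LYP-D3(BJ)/6-31G(d)//B3LYP-D3(BJ)/def2-SVP gives a barrier, counted from the separated molecules, that is 1.3 kcal/mol lower, in electronic energy in the gas phase.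

What comes out for a different functional with the basis set of the geometry? The single point at PBE0-D3(BJ)/def2-SVP yields a barrier that comes to 19.6 kcal/mol in electronic energy above the separated molecules at PBE0-D3(BJ)/def2-SVP//B3LYP-D3(BJ)/def2-SVP in the gas phase. Beside it stands a reaction energy of -11.7 kcal/mol in electronic energy between the separate, relaxed molecules of the two sides at PBE0-D3(BJ)/def2-SVP//B3LYP-D3(BJ)/def2-SVP in the gas phase. With B3LYP-D3(BJ)/def2-SVP as the reference, PBE0-D3(BJ)/def2-SVP//B3LYP-D3(BJ)/def2-SVP gives a barrier, counted from the separated molecules, that is 1.3 kcal/mol lower, in electronic energy in the gas phase.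

The triple-zeta partner of that level is PBE0-D3(BJ)/def2-TZVP. The computed result there is a barrier that comes to 22.7 kcal/mol in electronic energy above the separated molecules at PBE0-D3(BJ)/def2-TZVP//B3LYP-D3(BJ)/def2-SVP in the gas phase. For the step from end to end the calculation has a reaction energy of -8.4 kcal/mol in electronic energy between the separate, relaxed molecules of the two sides at PBE0-D3(BJ)/def2-TZVP//B3LYP-D3(BJ)/def2-SVP in the gas phase. With B3LYP-D3(BJ)/def2-SVP as the reference, PBE0-D3(BJ)/def2-TZVP//B3LYP-D3(BJ)/def2-SVP gives a barrier, counted from the separated molecules, that is 1.8 kcal/mol higher, in electronic energy in the gas phase.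

Which values belong to ωB97X-D/def2-SVP? This single point places the saddle point at a barrier that comes to 22.8 kcal/mol in electronic energy above the separated molecules at ωB97X-D/def2-SVP//B3LYP-D3(BJ)/def2-SVP in the gas phase. The minima on the two sides differ by a reaction energy of -10.0 kcal/mol in electronic energy between the separate, relaxed molecules of the two sides at ωB97X-D/def2-SVP//B3LYP-D3(BJ)/def2-SVP in the gas phase. With B3LYP-D3(BJ)/def2-SVP as the reference, ωB97X-D/def2-SVP//B3LYP-D3(BJ)/def2-SVP gives a barrier, counted from the separated molecules, that is 1.9 kcal/mol higher, in electronic energy in the gas phase.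

The sixth level on these structures is M06-2X/def2-TZVP. It assigns the step a barrier that comes to 27.2 kcal/mol in electronic energy above the separated molecules at M06-2X/def2-TZVP//B3LYP-D3(BJ)/def2-SVP in the gas phase. Along with that barrier goes a reaction energy of -2.1 kcal/mol in electronic energy between the separate, relaxed molecules of the two sides at M06-2X/def2-TZVP//B3LYP-D3(BJ)/def2-SVP in the gas phase. With B3LYP-D3(BJ)/def2-SVP as the reference, M06-2X/def2-TZVP//B3LYP-D3(BJ)/def2-SVP gives a barrier, counted from the separated molecules, that is 6.3 kcal/mol higher, in electronic energy in the gas phase.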